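Start with the drawing: `CN(C)C(=O)[C:5](C)=[CH2:7].C[C:6](=[O:1])[O:3][OH:10]>>CN(C)C(=O)[C@@:5]1(C)[CH2:7][O:10]1.C[C:6]([OH:1])=[O:3]`. On the left stands `[CH2:7]=[C:5](C)C(=O)N(C)C`, and its carbon-carbon double bond is the place to look. C5 is the inner alkene carbon: it carries a methyl group and the dimethylamide group, joined through that group's carbonyl carbon. C7 is a plain methylene end with two hydrogens. The other molecule is `C[C:6](=[O:1])[O:3][OH:10]`, peracetic acid, and its business end is the chain C6, O3, O10, H10. C6 carries a methyl group and the carbonyl oxygen O1. O3 links C6 to O10, and O10 holds the hydrogen H10.

Now trace the atoms across the arrow. O10 leaves the acid and ends up attached to both alkene carbons, so the product `CN(C)C(=O)[C@@:5]1(C)[CH2:7][O:10]1` carries a three-membered ring made of C5, C7 and O10. The methyl group and the dimethylamide group stay on C5, and C7 keeps its two hydrogens. The amide nitrogen keeps its two methyl groups, and the amide carbonyl is untouched as drawn. H10 ends up on O1, and the acid fragment comes away as `C[C:6](=[O:3])[OH:1]`, acetic acid, in which O3 is now the carbonyl oxygen and O1 carries the hydrogen. Counting on the drawing, three bonds form and two break. All of this belongs to one reaction step, with a single saddle point between the pair of starting molecules and the pair of products. How high is the pass for this oxygen transfer?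

No structure was relaxed in a solvent: each number there rests on single points at the gas-phase geometries and is set against the gas phase; energies are electronic, at B3LYP-D3(BJ)/def2-SVP, the barrier counted from the complex of the two partners; 0.5 kcal/mol or less counts as about the same. For this oxygen transfer the calculation gives a barrier of 17.4 kcal/mol in the gas phase. Acetonitrile lowers the barrier by 1.2 kcal/mol in the conductor-like model and lowers it by 0.5 kcal/mol in SMD: the second counts as about the same as in the gas phase. Toluene lowers the barrier by 0.7 kcal/mol in the conductor-like model and lowers it by 0.3 kcal/mol in SMD: the second counts as about the same as in the gas phase. In the conductor-like model the barrier comes out about the same in acetonitrile and in toluene: 0.5 kcal/mol apart. The charges are IAO charges. The named atoms are, as drawn, the alkene carbons C5 and C7, the acid's carbon C6, its oxygens O1, O3 and O10, and its hydrogen H10; at them C7-O10 forms, C5-O10 forms, H10-O1 forms, O10-H10 breaks, O10-O3 breaks, O3-C6 rises to a double bond, C7-C5 drops to a single bond and C6-O1 drops to a single bond. The named atoms bear 0.20 e more charge, whatever its sign, at the transition state than at the reactant end of the path. In every 100 steps computed alike whose named atoms bear over 0.10 e more charge, signs aside, at the transition state, acetonitrile in the conductor-like model lowers the barrier in 64, raises it in 16 and leaves it about the same in 20: this step belongs to the 64 with the lower barrier; in SMD acetonitrile leaves this step's barrier about the same.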